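Which bonds have to be made and broken, and between which labelled atoms, in `COC(OC)[C-:7]([CH:2]=[CH2:8])[N+:5]#[C:3]C>>COC(OC)[C:7]1=[CH:2][CH2:8][C:3](C)=[N:5]1`?

As drawn, from left to right, this step is a 1,5-electrocyclisation of a C-vinyl nitrile ylide.

One bond has to be made, C3-C8, and no two bonded atoms are parted. Both sides hold one molecule, and the product is an isomer of the reactant. The reactant is an open chain whose backbone reads C8, C2, C7, N5, C3. Its formal charges are a negative one on C7 and a positive one on N5. C8 is the terminal carbon of the vinyl group, a methylene end with two hydrogens and no substituent. C3 is the nitrile carbon and bears a methyl group. C7 bears the dimethoxymethyl group, a single carbon with two methoxy groups on it. C3-C8 is the new bond, and it joins the two ends of that backbone. C3-N5 is a triple bond in the reactant and a double bond in the product. C2-C8 drops to a single bond, and C7-C2 rises to a double bond. The product is an uncharged five-membered ring with one nitrogen atom in it.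

Both reaction energies are differences between the reactant and the product, each at its lowest located minimum, product side less reactant side; the class is one in which one molecule becomes another; energies, geometries and harmonic frequencies alike come from B3LYP-D3(BJ)/def2-SVP, gas phase. The electronic reaction energy of this step, -42.1 kcal/mol, becomes -40.2 kcal/mol with zero-point energy: the correction amounts to +1.9 kcal/mol. Every vibration keeps some energy even at absolute zero, its zero-point energy; no molecule is gained or lost here, so the correction reflects stiffer or softer vibrations, not more or fewer of them. Class aside, over 14,077 computed steps in which one molecule becomes another, none larger than 26 non-hydrogen atoms, 0.0 kcal/mol is the median correction, and from -0.9 kcal/mol to +1.8 kcal/mol lie four in five; for any such step of a class not counted here the electronic reaction energy stands as the estimate; margin 1.8 kcal/mol. Narrowed to this class (99 counted steps) the median correction is +1.9 kcal/mol and four in five fall between +1.6 kcal/mol and +2.1 kcal/mol; the step told here stands inside that range. For a further step of the class: add 1.9 kcal/mol to its electronic reaction energy to obtain the one with zero-point energy; margin 0.3 kcal/mol, as far as that range reaches from the median; neither margin says how accurate a reaction energy is at this level: each measures the spread of the correction. Worked on this step, the rule by the count of molecules keeps -42.1 kcal/mol; computed: -40.2 kcal/mol; 1.9 kcal/mol apart, outside the count's margin of 1.8 kcal/mol. With the class's median, -42.1 kcal/mol plus 1.9 kcal/mol, the estimate for this step, -40.2 kcal/mol, meets the computed value to the tenth; the nearer estimate is the class's. B3LYP-D3(BJ)/def2-SVP puts this step's electronic reaction energy too high: on the same geometries ωB97M-V/def2-TZVP gives -52.0 kcal/mol.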